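Faced with the drawing `c1c(ccc(SC(F)(F)F)c1)C(Nc1nccnc1[C@]([NH2+:4]CCC)([O-:10])OCC(F)(F)F)=O.c1ccc[c:9]([nH:5]1)=[O:3]>>c1(C(=O)Nc2c([C@@]([OH:10])([NH:4]CCC)OCC(F)(F)F)nccn2)ccc(cc1)SC(F)(F)F.[c:9]1([OH:3])[n:5]cccc1`, the forecaster thought of a bridge: the pyridone would span the two charged ends of the substrate.

The change drawn is a proton relay via 2-pyridone that turns a zwitterionic tetrahedral adduct into the neutral one.

What has to change in the drawing? Two bonds form, O10-H5 and H4-O3, and two break, N4-H4 and N5-H5. N4 carries the positive charge of the substrate and O10 the negative one; in the products both atoms are neutral. H5 goes from N5 of the pyridone to O10, and H4 goes from N4 to O3. In the products N5 bears no hydrogen, and O3 is a hydroxy group on C9.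

How high should the crest be? The forecaster judged that the substrate would be very high in energy with its charges apart. It reasoned that the climb should cost only the compression of the contacts in the relay and the change of tautomer in the ring.

Where should H5 stand at the crest? The forecaster judged the oxyanion at O10 to be a strong base, stronger than the deprotonated pyridone. It reasoned that this charge-driven pull would be the strongest force in the ring. It expected H5 to sit closer to O10 than to N5 at the saddle. The oxygen bond should be close to formed, and the nitrogen bond should be clearly broken.

What does the calculation give for the energy? Gas-phase electronic energy is meant, counted from the minimum on the reactant side, save where noted; at the start of the path the molecules lie together as one complex. Both geometries and energies are those of the neural network potential OrbMol v2. The overall step carries a -1.0 kcal/mol reaction energy, between the path's two minima, the products lying together as one complex. The climb comes out as a barrier of 6.1 kcal/mol. The blind guess of 3.0 kcal/mol for the barrier proved 3.1 kcal/mol too low. The path began from one starting conformer.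

How far have the bonds changed at the saddle point? The bond orders are Wiberg values, computed with GFN2-xTB. For the pyridone ring the computation yields an O3-C9 bond order of 1.33 at the saddle point. Around H4 stand an N4-H4 bond order of 0.52 and an H4-O3 bond order of 0.36. Around H5 stand an N5-H5 bond order of 0.38 and an O10-H5 bond order of 0.48.

And the lengths around H4? The optimised structures have N4-H4 at 1.05 Å at the start of the path and N4-H4 at 1.21 Å at the transition state. On the oxygen side of that proton come H4-O3 at 1.29 Å at the saddle point and H4-O3 at 1.00 Å at the path's product end.

Now H5, on its nitrogen side. The computed structures give an N5-H5 distance of 1.05 Å in the path's first minimum and N5-H5 at 1.32 Å at the saddle. The forecast of 1.40 Å for N5-H5 lay 0.08 Å too long.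

The oxygen side of H5 carries O10-H5 measuring 1.00 Å in the path's last minimum. Next comes O10-H5 at 1.16 Å at the saddle point; the guess of 1.12 Å for O10-H5 lay 0.04 Å too short. The potential imitates ωB97M-V in def2-TZVPD. A shift fitted to DFT on steps of this kind lowered the energy of the saddle point by three tenths of a kcal/mol.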